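Student: How high is the barrier when `C[CH2:1]OC(C)(N)[C:7](=[O:4])O` closes to `CC1OC(C)(N)C1(O)O`, and what does the transition state look like?

Tutor: Let me start where a forecaster started who had only the two structures to look at. The forecaster pictured an addition of a carbon-hydrogen bond across the carbonyl group within one molecule. To the forecaster, a small cyclic array that has to carry both the moving hydrogen and the new carbon-carbon bond would be electronically disfavoured and awkward to reach. The forecaster reasoned that the small ring of the product would put it well above the reactant in energy. It reasoned further that the carboxylic acid would give up its stabilisation as C7 becomes pyramidal. The ether oxygen next to C1 was thought to ease the loss of the hydrogen a little, and the forecaster judged that this help would count for little. From all this the forecaster expected a costly step. Since it thought the reaction strongly uphill, the forecaster expected a late transition state. The new carbon-carbon bond should then be substantially made there, and the hydrogen should already sit close to the oxygen.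

Now read the drawn structures for yourself. C1 is the carbon of the ethoxy group that sits next to the ether oxygen, and it carries H1. C7 is the carboxyl carbon, and O4 is its doubly bonded oxygen. C1-C7 forms, which closes a four-membered ring holding the ether oxygen. O4-H1 forms and C1-H1 breaks, so C7 ends up with two hydroxyl groups. The reacting atoms C1, H1, O4 and C7 themselves make a ring of four atoms at the transition state.

Geometry comes next. The optimised saddle point has C1-C7 measuring 2.00 Å at the transition state; the forecast of 2.05 Å for C1-C7 is 0.05 Å longer than the calculated value and counts as a hit. The hydrogen in flight is found with O4-H1 measuring 1.25 Å and C1-H1 measuring 1.47 Å. On the oxygen side of that transfer, the forecast of 1.25 Å for O4-H1 is exactly the calculated value and counts as a hit.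

For the energy we need a convention: what follows is electronic energy at B3LYP-D3(BJ)/def2-SVP in the gas phase wherever nothing else is named, with each barrier counted from the minimum at the reactant end of the path. The climb comes out as a barrier of 88.1 kcal/mol in electronic energy above the minimum at the reactant end of the path at B3LYP-D3(BJ)/def2-SVP in the gas phase. The blind forecast of 68.0 kcal/mol for the barrier in electronic energy above the minimum at the reactant end of the path at B3LYP-D3(BJ)/def2-SVP in the gas phase lies 20.1 kcal/mol under the calculated value. The two ends of the path are separated by a 21.9 kcal/mol reaction energy in electronic energy between the minima at the two ends of the path at B3LYP-D3(BJ)/def2-SVP in the gas phase.

Your second question asks how far the bonds have come at the top. A word on terms: bond orders are Wiberg bond orders in the IAO basis and charges are IAO charges. In the calculation, C1-H1 has made 71% of its change in bond order at the transition state, while C1-C7 has made 42% of its change in bond order and O4-H1 has made 39% of its change in bond order. On average the three forming and breaking bonds stand at 51% of their change in bond order. As to where on the path the saddle point lies, the blind forecast that the transition state would be late does not hold: this is a central transition state.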